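`CO[C:6]1=[CH:9][C@@H:7]2[C:3](=O)[O:10][C@H:8]1[C:1](SC)=[C:11]2C>>CO[c:6]1[cH:9][cH:7][c:11](C)[c:1](SC)[cH:8]1.O=[C:3]=[O:10]`

`CS[C:1]1=[C:11](C)[C@@H:7]2[C:3](=O)[O:10][C@H:8]1[C:6](C(F)(F)F)=[CH:9]2>>O=[C:3]=[O:10].CS[c:1]1[cH:8][c:6](C(F)(F)F)[cH:9][cH:7][c:11]1C`

Read from left to right, both reactions drawn here are of one class: each is a retro-Diels-Alder loss of carbon dioxide from the bicyclic adduct of a 2-pyrone and an alkyne.

What stays the same in the methoxy member and the trifluoromethyl member is the cage and the way it comes apart. Each starting molecule has two bridgehead carbons, C7 and C8, each with one hydrogen. Three bridges of two atoms tie them together. The ester bridge runs from C7 through the carbonyl carbon C3 to the ring oxygen O10 and on to C8. A second bridge is the double bond between C1 and C11: C1 is bonded to C8 and carries the methylthio group, while C11 is bonded to C7 and carries a methyl group. The third bridge is the double bond between C6 and C9, with C6 bonded to C8 and C9, which bears one hydrogen, bonded to C7.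

Two bonds break, C7-C3 and C8-O10, and none forms. The ester bridge leaves as carbon dioxide, and O10-C3 rises to a double bond. The one group that is changed sits on C6: a methoxy group in the methoxy member, a trifluoromethyl group in the trifluoromethyl member. C6 is in neither breaking bond; it stands next to C8, the bridgehead that loses O10. Besides carbon dioxide, each reaction gives a benzene ring with hydrogens on C7, C8 and C9, the methyl group on C11, the methylthio group on C1 and the varied group on C6.

Both members' barriers are counted from the reactant at its lowest located minimum; both kinds of energy rest on the geometries computed at B3LYP-D3(BJ)/def2-SVP, and the harmonic frequencies are computed there too; at 1.0 kcal/mol or less a gap counts as too close to call; the level B3LYP-D3(BJ)/def2-SVP and the gas phase apply to every barrier here; 298.15 K and 1 atm, ideal gas, are the conditions of the free energies.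

In electronic energy one finds a barrier of 18.0 kcal/mol for the methoxy member and of 16.5 kcal/mol for the trifluoromethyl member; the gap is 1.5 kcal/mol, and the lower barrier is the trifluoromethyl member's.

The methoxy member comes to a barrier of 15.7 kcal/mol in free energy, the trifluoromethyl member to one of 14.0 kcal/mol: the trifluoromethyl member has the lower barrier, by 1.7 kcal/mol.

Going from electronic energy to free energy, the barrier of the methoxy member moves by -2.3 kcal/mol, that of the trifluoromethyl member by -2.5 kcal/mol; the trifluoromethyl member's barrier less the methoxy member's makes a gap of -1.5 kcal/mol before the change and of -1.7 kcal/mol after, a move of 0.2 kcal/mol.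

Over 329 counted pairs, made of 247 reactions of this class, the same change of the kind of energy moves a barrier by 1.9 kcal/mol in the median and a pair's gap by 0.2 kcal/mol, sizes without sign; eight of ten gaps move by 0.4 kcal/mol or less; 129 of the pairs have a gap that is called in electronic energy: in free energy the order is kept in 103 of these, turned round in none and too close to call in 26; this pair is one of those counted.

Where a further pair of the class comes in, carry the gap over from electronic energy to free energy unchanged and allow 0.4 kcal/mol, which covers eight cases of ten; against a gap's 0.2 kcal/mol, a barrier's own median move is 1.9 kcal/mol: twice as much or more; how true the harmonic treatment is lies outside these numbers.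

This pair's gap moves by 0.2 kcal/mol, within the allowance of 0.4 kcal/mol; the order of the two holds, with the trifluoromethyl member the lower in electronic energy as in free energy.

How often such an estimate holds was counted on some computed cases of the class; for further cases it may hold less often.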